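The forecaster had the two structures, the bonds that change, the level, the medium and the question; it had no number of the calculation. The step as drawn is `C[C:4]([CH:6]=[CH2:3])=[CH2:9].Fc1cccc(C[CH:5]=[O:8])c1>>C[C:4]1=[CH:6][CH2:3][O:8][C@@H:5](Cc2cccc(F)c2)[CH2:9]1`. As drawn, from left to right, this step is a hetero-Diels-Alder reaction of a diene with a heterodienophile. Here partner A is `[CH2:3]=[CH:6][C:4](=[CH2:9])C`, which bears C3, C4, C6 and C9, and partner B is `[O:8]=[CH:5]Cc1cccc(F)c1`, which bears C5 and O8. In partner A the methyl group stands on C4, which is double-bonded to C9 and single-bonded to C6, and C6 is double-bonded to C3. In partner B, C5 is the aldehyde carbon, double-bonded to O8 and joined through a methylene group to a fluorinated benzene ring. The product, `C[C:4]1=[CH:6][CH2:3][O:8][C@@H:5](Cc2cccc(F)c2)[CH2:9]1`, is a six-membered ring of C3, C4, C6, C9, C5 and O8. Two bonds form, C9-C5 and C3-O8. C4-C6 rises to a double bond, and C9-C4, C6-C3 and C5-O8 each drop to a single bond.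

The forecaster reasoned that an aliphatic aldehyde without acid activation would be a sluggish partner for a simple diene. It reasoned that bringing two molecules into one would also add an entropic penalty to the free energy. From these two costs the forecaster inferred a value for the barrier. The forecaster reasoned that the methyl group would raise electron density at C9. It expected C9 and the electrophilic carbonyl carbon C5 to carry the main charge-transfer interaction. It expected C9-C5 to form well ahead of C3-O8, which should close later as the ring completes. It expected the C3-O8 distance to be considerably longer than the C9-C5 distance at the transition state. The forecaster judged that the transition state would be central overall, given one bond fairly advanced and the other still long.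

In the calculation, the path runs in one stage. The transition state is endo, and the reacting atoms form a ring of six atoms. The optimised saddle point has C9-C5 measuring 2.03 Å at the transition state. The forecast of 2.05 Å for C9-C5 proved 0.02 Å too long, which counts as a hit. The other new bond appears with C3-O8 measuring 2.07 Å. The forecast of 2.45 Å for C3-O8 proved 0.38 Å too long. For scale, the path closes with C9-C5 measuring 1.53 Å at the product end of the path and C3-O8 measuring 1.41 Å.

How far have the two new bonds come? The bond orders are of Wiberg's kind, in the IAO basis and the charges are IAO charges, at B3LYP-D3(BJ)/def2-SVP. The saddle point carries a bond order of 0.48 for C9-C5 at the transition state and a bond order of 0.33 for C3-O8. Within partner A the same structure has a bond order of 1.37 for C4-C6, a bond order of 1.38 for C9-C4 and a bond order of 1.51 for C6-C3. The carbonyl of partner B has a bond order of 1.43 for C5-O8. C9-C5 has covered 49% of the way to its product bond order, and C3-O8 has covered 34% of the way to its product bond order. The two forming bonds have made 41% of their change in bond order on average. The blind forecast that the transition state would be central holds: the transition state is central.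

The frontier orbitals of the partners come next. Partner A has the HOMO of partner A at -6.4 eV at B3LYP-D3(BJ)/def2-SVP and the LUMO of partner A at -0.7 eV at B3LYP-D3(BJ)/def2-SVP. Partner B has the HOMO of partner B at -6.9 eV at B3LYP-D3(BJ)/def2-SVP and the LUMO of partner B at -1.2 eV at B3LYP-D3(BJ)/def2-SVP. The gap from the HOMO of partner B to the LUMO of partner A at B3LYP-D3(BJ)/def2-SVP, 6.2 eV, is larger than the gap from the HOMO of partner A to the LUMO of partner B at B3LYP-D3(BJ)/def2-SVP, 5.2 eV. Between the partners, partner A has given up 0.21 e of charge at the transition state, and partner B has taken up 0.21 e of charge at the transition state. The carbonyl carbon shows a charge of 0.28 e on C5 at the reactant end of the path and a charge of 0.18 e on C5 at the transition state. The carbonyl oxygen shows a charge of -0.38 e on O8 at the reactant end of the path and a charge of -0.46 e on O8 at the transition state.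

The energies start from what each partner pays to reach its saddle-point geometry. Unless the sentence names something else, read every energy as free energy (harmonic, 1 atm) at PBE0-D3(BJ)/def2-TZVP on geometries from B3LYP-D3(BJ)/def2-SVP in the gas phase and every barrier as measured from the separated molecules. The electronic distortion energy of partner A at B3LYP-D3(BJ)/def2-SVP in the gas phase, 26.6 kcal/mol, is larger than that of partner B, 14.0 kcal/mol. The 26.6 kcal/mol of electronic energy to distort partner A, the 14.0 kcal/mol of electronic energy to distort partner B and the electronic interaction energy of -22.0 kcal/mol between them add up to the barrier of 18.6 kcal/mol in electronic energy above the separated molecules at B3LYP-D3(BJ)/def2-SVP in the gas phase. The whole step comes with a -12.9 kcal/mol reaction energy in free energy (harmonic, 1 atm) between the separate, relaxed molecules of the two sides at PBE0-D3(BJ)/def2-TZVP//B3LYP-D3(BJ)/def2-SVP in the gas phase. Now the climb itself. Level after level on the same structures (the saddle point and the minima on both sides, from B3LYP-D3(BJ)/def2-SVP), the barrier in free energy (harmonic, 1 atm) above the separated molecules in the gas phase reads 33.8 kcal/mol at B3LYP-D3(BJ)/def2-SVP, 36.0 kcal/mol at M06-2X/6-31G(d), 31.7 kcal/mol at PBE0-D3(BJ)/def2-SVP, 37.0 kcal/mol at ωB97X-D/def2-SVP and 34.9 kcal/mol at PBE0-D3(BJ)/def2-TZVP. The blind forecast of 31.0 kcal/mol for the barrier in free energy (harmonic, 1 atm) above the separated molecules at PBE0-D3(BJ)/def2-TZVP//B3LYP-D3(BJ)/def2-SVP in the gas phase proved 3.9 kcal/mol too low.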